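`c1n[c:8](C2CC2)[n:9][n:1][cH:5]1.Clc1ccc([C:6]#[CH:3])cc1`

Two carbon-carbon bonds have to be made, C5-C6 and C8-C3, and two ring bonds have to be broken, C5-N1 and N9-C8. The reaction as drawn is `c1n[c:8](C2CC2)[n:9][n:1][cH:5]1.Clc1ccc([C:6]#[CH:3])cc1>>Clc1ccc(-[c:6]2[cH:5]cn[c:8](C3CC3)[cH:3]2)cc1.[N:9]#[N:1]`. The six-membered ring of `[cH:5]1cn[c:8](C2CC2)[n:9][n:1]1` holds three nitrogen atoms. N1 and N9 are neighbours, C5 carries a hydrogen and is bonded to N1, and C8 carries the cyclopropyl group and is bonded to N9. The third nitrogen stands between C8 and the one unlabelled ring carbon, and that carbon is bonded to C5. In `[CH:3]#[C:6]c1ccc(Cl)cc1`, C6 and C3 are joined by the triple bond, C6 carries the chlorophenyl ring and C3 carries the terminal hydrogen. C5 and C8 stand opposite each other across the ring, so the two alkyne carbons can bridge them. N1 and N9 leave as `N#N`. C5, C6, C3 and C8 end up in the new six-membered ring of `Clc1ccc(-c2ccnc(C3CC3)c2)cc1`, along with the third nitrogen and the unlabelled carbon.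

The step drawn here, read from left to right, is a Diels-Alder reaction of a triazine or pyridazine with an alkyne in which dinitrogen leaves in the same kinetic step. From the saddle point the path followed at this level leads down to the aromatic ring and dinitrogen and passes the bicyclic adduct's geometry without stopping at a minimum.

For the numbers that come next, the level is B3LYP-D3(BJ)/def2-SVP in the gas phase and the energies are given in electronic energy, unless something else is named; a barrier is counted from the complex of the two partners. For the bonds, the charges are IAO charges and the bond orders are of Wiberg's kind, in the IAO basis.

Where on the way does the transition state lie? The transition state comes at 17% of the stretch of the path in which the bonds change. Look there at the new bonds C5-C6 and C8-C3, and at the ring bonds C5-N1 and N9-C8. The point at 17% of the stretch of the path in which the bonds change has an electronic energy at B3LYP-D3(BJ)/def2-SVP in the gas phase of 28.1 kcal/mol above the complex of the two partners, with 2.23 Å for C5-C6 (bond order 0.31), 2.07 Å for C8-C3 (0.40), 1.38 Å for C5-N1 (1.27), 1.40 Å for N9-C8 (1.17).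

How high is the climb? The climb comes out as a barrier in electronic energy above the complex of the two partners at B3LYP-D3(BJ)/def2-SVP in the gas phase that comes to 28.1 kcal/mol. Beside it stands a barrier in electronic energy above the complex of the two partners at ωB97M-V/def2-TZVP//B3LYP-D3(BJ)/def2-SVP in the gas phase that comes to 29.1 kcal/mol.

How far have the four bonds moved at the transition state? At the transition state the four forming and breaking bonds stand, on average, at 21% of their change in bond order; under 40% counts as early and over 60% as late, so it is early; the per cent of the stretch measures something else, the place on the way.

Do the four bonds change together or one after the other? Along the path C5-C6 changes before C5-N1, and along the path C8-C3 changes before N9-C8. For the new bonds, C5-C6 has made half of its change by 32% of the stretch of the path in which the bonds change, and C8-C3 has made half of its change by 27% of that stretch. For the ring bonds, C5-N1 has made half of its change by 66% of that stretch, and N9-C8 has made half of its change by 65% of that stretch. The path runs in two stages through a single transition state, with no minimum between them.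

Take C5-N1 and N9-C8 once more, with C5-C6 and C8-C3 beside them. The point at 51% of the stretch of the path in which the bonds change has an electronic energy at B3LYP-D3(BJ)/def2-SVP in the gas phase of 13.3 kcal/mol below the complex of the two partners, with 1.52 Å for C5-C6 (bond order 0.98), 1.53 Å for C8-C3 (0.99), 1.56 Å for C5-N1 (0.86), 1.58 Å for N9-C8 (0.83). At 51% of that stretch the path is not yet at its end: the energy there lies 80.0 kcal/mol above the minimum at the product end of the path. The calculation gives a -93.3 kcal/mol reaction energy in electronic energy between the minima at the two ends of the path at B3LYP-D3(BJ)/def2-SVP in the gas phase.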